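In `[O:4]=[C:6]1[O:8][C:2](C(F)(F)F)=[C:1](Oc2ccccc2)[C:9]1=[O:10]` the trifluoromethyl group sits on C2 and the phenoxy group on C1, its neighbour across the ring double bond. The ring has five atoms: O8, C2, C1, C9 and C6. C9 and C6 are two carbonyl carbons joined to each other, with O10 on C9 and O4 on C6, and C6 is also bonded to the ring oxygen O8. The whole change is drawn as `FC(F)(F)[C:2]1=[C:1](Oc2ccccc2)[C:9](=[O:10])[C:6](=[O:4])[O:8]1>>[O+:4]#[C-:6].FC(F)(F)[C:2](=[O:8])[C:1](Oc1ccccc1)=[C:9]=[O:10]`.

The step drawn here, read from left to right, is a loss of carbon monoxide from a furan-2,3-dione to an alpha-oxoketene.

Both bonds that break, O8-C6 and C6-C9, sit on C6, and that carbon leaves with O4 as `[C-]#[O+]`. What remains is `[O:10]=[C:9]=[C:1](Oc1ccccc1)[C:2](=[O:8])C(F)(F)F`. In that open chain O8-C2 rises to a double bond, C1-C2 drops to a single bond, and C9-C1 rises to a double bond. O10 stays on C9 as the ketene oxygen.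

From the structures alone, one would expect the bond joining the two carbonyl carbons to be weak. The forecaster reasoned that the trifluoromethyl group would pull electron density from the ring and make the break at the ring oxygen slightly easier. It expected the phenoxy group to help as well by donating into the ketene carbon as it forms. The forecaster concluded that both groups should lower the barrier, but that breaking two single bonds in one step should still demand real activation. For the overall balance, the forecaster reasoned that the two lost single bonds would be set against the triple bond of carbon monoxide and the new double bonds of the ketone and the ketene. The forecaster judged that these terms would nearly cancel and that the products would lie slightly uphill in electronic energy.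

Now for the figures. What follows is electronic energy at ωB97M-V/def2-TZVP on geometries from B3LYP-D3(BJ)/def2-SVP in the gas phase wherever nothing else is named, with each barrier counted from the reactant at its lowest located minimum. The step has a barrier in electronic energy above the reactant at its lowest located minimum at ωB97M-V/def2-TZVP//B3LYP-D3(BJ)/def2-SVP in the gas phase that comes to 27.7 kcal/mol. On the height of the climb, the blind forecast of 31.0 kcal/mol for the barrier in electronic energy above the reactant at its lowest located minimum at ωB97M-V/def2-TZVP//B3LYP-D3(BJ)/def2-SVP in the gas phase was 3.3 kcal/mol too high.

Other methods come next. With the saddle point and the minima on both sides kept as optimised at B3LYP-D3(BJ)/def2-SVP, the barrier in electronic energy above the reactant at its lowest located minimum in the gas phase comes to 27.6 kcal/mol at B3LYP-D3(BJ)/def2-SVP, 27.2 kcal/mol at B3LYP/6-31G(d), 28.4 kcal/mol at M06-2X/def2-TZVP and 27.7 kcal/mol at ωB97M-V/def2-TZVP. Each change of method can also be taken alone. In electronic energy in the gas phase, the change from B3LYP-D3(BJ)/def2-SVP to B3LYP/6-31G(d)//B3LYP-D3(BJ)/def2-SVP moves the barrier, counted from the reactant at its lowest located minimum, by 0.4 kcal/mol, which counts as about the same. Then, in turn, in electronic energy in the gas phase, the change from B3LYP-D3(BJ)/def2-SVP to M06-2X/def2-TZVP//B3LYP-D3(BJ)/def2-SVP moves the barrier, counted from the reactant at its lowest located minimum, by 0.8 kcal/mol, which counts as about the same.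

Solvent is the last thing to vary. Going from the gas phase to a conductor-like polarizable continuum model of acetonitrile at B3LYP-D3(BJ)/def2-SVP, in electronic energy, raises the barrier, counted from the reactant at its lowest located minimum, by 1.6 kcal/mol. Changing the model for that same solvent, going from the gas phase to the SMD (solvation model based on density) continuum model of acetonitrile at B3LYP-D3(BJ)/def2-SVP, in electronic energy, raises the barrier, counted from the reactant at its lowest located minimum, by 2.8 kcal/mol. The other solvent takes the same two treatments. Going from the gas phase to a conductor-like polarizable continuum model of toluene at B3LYP-D3(BJ)/def2-SVP, in electronic energy, moves the barrier, counted from the reactant at its lowest located minimum, by 0.9 kcal/mol, which counts as about the same. With its second model, going from the gas phase to the SMD (solvation model based on density) continuum model of toluene at B3LYP-D3(BJ)/def2-SVP, in electronic energy, raises the barrier, counted from the reactant at its lowest located minimum, by 1.8 kcal/mol.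

That leaves where the step leads. The step ends on a reaction energy in electronic energy between the minima at the two ends of the path at ωB97M-V/def2-TZVP//B3LYP-D3(BJ)/def2-SVP in the gas phase that comes to 13.4 kcal/mol. The calculation also gives a reaction energy in electronic energy between the minima at the two ends of the path at B3LYP-D3(BJ)/def2-SVP in the gas phase that comes to 19.0 kcal/mol. It also yields a reaction energy in electronic energy between the separate, relaxed molecules of the two sides at ωB97M-V/def2-TZVP//B3LYP-D3(BJ)/def2-SVP in the gas phase that comes to 15.9 kcal/mol. The blind forecast of 6.0 kcal/mol for the reaction energy in electronic energy between the separate, relaxed molecules of the two sides at ωB97M-V/def2-TZVP//B3LYP-D3(BJ)/def2-SVP in the gas phase was 9.9 kcal/mol too low.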